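`C[CH:4](N)[C:3](C)(N)[CH2:1][OH:7]`

Trust the drawing and nothing else yet. C3 carries a methyl group and an amino group, C4 beside it carries a methyl group and an amino group too, and C1 is a methylene end bearing the hydroxyl oxygen O7. The reaction as drawn is `C[CH:4](N)[C:3](C)(N)[CH2:1][OH:7]>>C[CH:4](N)[CH2:1][C:3](C)(N)[OH:7]`. O7 moves from C1 to C3, and C4 moves from C3 to C1. So C3-C4 breaks, C1-O7 breaks, C4-C1 forms and C3-O7 forms. The reacting atoms C1, C3, C4 and O7 make a ring of four atoms at the transition state.

The forecaster reasoned that the whole cost would be borne by distorting the skeleton, with neither charge nor radical to help. The forecaster assumed that the amino groups would give only modest relief. The forecaster thought that lone pairs would let O7 bridge two carbons comfortably, so O7 should lean over toward C3 early. The carbon shift should be the harder and later part of the motion, and C3-O7 should therefore change before C3-C4. The forecaster pictured the oxygen bridging as leading and the carbon exchange as completing it after the saddle. The forecaster concluded that the path would run in two stages through one transition state. The forecaster judged that this saddle would be central.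

One convention comes next: what follows is electronic energy at B3LYP-D3(BJ)/def2-SVP in the gas phase wherever nothing else is named, with each barrier counted from the minimum at the reactant end of the path. A second goes with it: by bond order is meant the Wiberg bond order in the IAO basis, by charge the IAO charge.

How far have C1-O7 and C3-C4 gone, and what of C4-C1 and C3-O7? 50% into the stretch of the path in which the bonds change, the electronic energy at B3LYP-D3(BJ)/def2-SVP in the gas phase stands at 92.4 kcal/mol above the minimum at the reactant end of the path; C4-C1 is 2.17 Å long (bond order 0.35), C3-O7 is 2.40 Å long (0.09), C3-C4 is 2.47 Å long (0.18), C1-O7 is 2.00 Å long (0.34). Where does the transition state lie? The transition state comes at 51% of the stretch of the path in which the bonds change. The blind forecast that the transition state would be central holds: judged by how far the bond changes have come, the transition state is central. What of the two carbon-oxygen bonds at that saddle? At the transition state, C1-O7 is further along than C3-O7.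

How high is that saddle? The calculation gives a barrier of 92.5 kcal/mol in electronic energy above the minimum at the reactant end of the path at B3LYP-D3(BJ)/def2-SVP in the gas phase, and beside it stands a barrier of 96.3 kcal/mol in electronic energy above the minimum at the reactant end of the path at ωB97M-V/def2-TZVP//B3LYP-D3(BJ)/def2-SVP in the gas phase. The blind forecast of 62.0 kcal/mol for the barrier in electronic energy above the minimum at the reactant end of the path at B3LYP-D3(BJ)/def2-SVP in the gas phase was 30.5 kcal/mol too low.

Do the bonds change together or one after the other? The blind forecast that C3-O7 would change before C3-C4 along the path does not hold: along the path C3-O7 lags behind C3-C4. For the oxygen itself, along the path C1-O7 changes before C3-O7. On the breaking side, C3-C4 reaches half of its change at 33% of the stretch of the path in which the bonds change, and C1-O7 reaches half of its change at 44% of that stretch. On the forming side, C4-C1 reaches half of its change at 55% of that stretch, and C3-O7 reaches half of its change at 73% of that stretch. And the shape of the path? The blind forecast that the path would run in two stages does not hold: the path has a single stage.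

How do C4-C1 and C3-O7 stand further on? 98% into the stretch of the path in which the bonds change, the electronic energy at B3LYP-D3(BJ)/def2-SVP in the gas phase stands at 24.4 kcal/mol above the minimum at the reactant end of the path; C4-C1 is 1.54 Å long (bond order 0.97), C3-O7 is 1.80 Å long (0.72), C3-C4 is 2.63 Å long (0.00), C1-O7 is 2.40 Å long (0.01). The point at 98% of that stretch is not the path's end: its energy stands 26.5 kcal/mol above the minimum at the product end of the path. The step comes out with a -2.1 kcal/mol reaction energy in electronic energy between the minima at the two ends of the path at B3LYP-D3(BJ)/def2-SVP in the gas phase.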